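Groups on the reacting atoms, as drawn: in `C[C:1](=[O:10])[C:5](C1OCCO1)=[C:8]=[O:4].C[C:2]#[C:6]C>>C[c:1]1[o:10][c:2](C)[c:6](C)[c:8](=[O:4])[c:5]1C1OCCO1` a methyl group sits on C1, a cyclic acetal on C5, and one methyl group each on C2 and C6. As drawn, from left to right, this step is a [4+2] cycloaddition of an alpha-oxoketene with an alkyne to a 4H-pyran-4-one. The left side holds two molecules. The oxoketene `C[C:1](=[O:10])[C:5](C1OCCO1)=[C:8]=[O:4]` has a ketone, C1 double-bonded to O10, and a ketene unit, C5 double-bonded to C8 and C8 double-bonded to O4, with C5 joining the two units. The acetal substituent is a five-membered ring with two oxygen atoms, attached through the carbon between those oxygens. The alkyne `C[C:2]#[C:6]C` has C2 and C6 as the two ends of its triple bond. On the right stands one molecule, `C[c:1]1[o:10][c:2](C)[c:6](C)[c:8](=[O:4])[c:5]1C1OCCO1`. Its central ring is six-membered and holds one oxygen atom. Two bonds form: O10-C2 closes at one end of the alkyne and C8-C6 at the other. O10-C1 drops to a single bond, and C5-C8 drops to a single bond. C1-C5 rises to a double bond. C2-C6 is a triple bond on the left and a double bond on the right. C8 now bears O4 as the ring ketone, with C5 and C6 as its ring neighbours. The energies are electronic, in the gas phase; reaction energies are differences between the separate, relaxed molecules of the two sides; both levels are run on one set of geometries, from B3LYP-D3(BJ)/def2-SVP. At B3LYP-D3(BJ)/def2-SVP this step's reaction energy is -61.6 kcal/mol; at ωB97M-V/def2-TZVP it is -55.8 kcal/mol; the shift is +5.8 kcal/mol. Over 277 counted steps of this class, the median shift is +6.0 kcal/mol, with eight of ten between +4.5 kcal/mol and +7.2 kcal/mol; among those counted, this step lies inside that span. On a further step of the class, the reaction energy at ωB97M-V/def2-TZVP is estimated as the one at B3LYP-D3(BJ)/def2-SVP plus 6.0 kcal/mol, give or take 1.5 kcal/mol (how far the span above reaches from its median); the margin is on the shift between the two levels alone, not on how accurate either level is. Applied to this step, the rule turns -61.6 kcal/mol into -55.6 kcal/mol (plus 6.0 kcal/mol); the value computed at ωB97M-V/def2-TZVP is -55.8 kcal/mol; the difference, 0.2 kcal/mol, is inside the margin.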